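The ring of atoms in which the bonds change belongs to the saddle point of `O[CH2:9][O:8][CH2:5][OH:1]>>[O:8]=[CH2:5].O[CH2:9][OH:1]`, and it has four members: C9, O8, C5 and O1. What changes in this step is this: a carbon-oxygen bond forms, two carbon-oxygen bonds break and a carbon-oxygen single bond becomes a double bond; the class of this step holds steps that start from one molecule, taken from two public data sets and computed anew, that share one pattern of such changes with it. In the steps of one class the same bonds change and the same ones share an atom; the members have at most 10 non-hydrogen atoms. The reactant is bis(hydroxymethyl) ether, an open chain of five heavy atoms with a hydroxyl oxygen at each end. O8 is the ether oxygen at the centre of the chain and links two methylene carbons, C9 and C5. C9 bears two hydrogens and the unlabelled hydroxyl oxygen, which stands outside the four reacting atoms. C5 bears two hydrogens and the hydroxyl oxygen O1, which carries its own hydrogen. Each of these carbons bears two oxygens, so each is a hemiacetal carbon. O1 changes its carbon partner: C5-O1 breaks and C9-O1 forms, and the hydroxyl group of C5 is bonded to C9 in the product. At O8, C9-O8 breaks, which parts the chain at the ether oxygen, and C5-O8 rises to a double bond. One molecule gives two: formaldehyde, in which C5 bears O8 and two hydrogens, and methanediol, in which C9 bears two hydroxyl groups. In this class one molecule passes through the saddle point; level, geometries and harmonic frequencies: B3LYP-D3(BJ)/def2-SVP; an ideal gas, 298.15 K, 1 atm; barriers count from the minimum at the reactant end of the path. A Gibbs free energy of activation adds to the electronic barrier the changes in zero-point energy, thermal enthalpy and, times minus the temperature, entropy. This step has an electronic barrier of 74.2 kcal/mol; in free energy it stands at 70.4 kcal/mol: a correction of -3.8 kcal/mol. Taken alone the entropy term amounts to -0.6 kcal/mol; with one molecule, translation is kept and rotation nearly so, and what changes is vibration. 110 of this class's steps give a median correction of -2.1 kcal/mol; their middle four fifths span -3.4 kcal/mol to -0.9 kcal/mol; the step told here lies under that range. Taking 2.1 kcal/mol off the electronic barrier of each of these steps gave the one in free energy to within 1.3 kcal/mol in at least four cases in five: the margin to keep. What the median correction gives here, 72.1 kcal/mol, misses the computed 70.4 kcal/mol by 1.7 kcal/mol: outside the margin.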